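I start with what is drawn. The ethoxy member runs `CCO[C@H:8]([CH:7]=[CH2:1])[O:6][C:3](OC)=[CH2:9]>>CCO/[CH:8]=[CH:7]\[CH2:1][CH2:9][C:3](OC)=[O:6]`. The 2-pyridyl member runs `CO[C:3]([O:6][C@H:8](c1ccccn1)[CH:7]=[CH2:1])=[CH2:9]>>CO[C:3](=[O:6])[CH2:9][CH2:1]/[CH:7]=[CH:8]\c1ccccn1`. C8 holds O6, C7 and the varied group. O6 leads to C3. C3 holds a methoxy group and the methylene end C9. C7 is double-bonded to C1. The two members differ in one thing: an ethoxy group or a 2-pyridyl ring on C8. That group sits directly on an atom that loses a bond.

Now the bonds. C9-C1 forms. O6-C8 breaks. C3-O6 rises to a double bond, and so does C8-C7. C9-C3 drops to a single bond, and so does C7-C1. The reacting atoms form a ring of six atoms, in a boat.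

What should the one group do? The forecaster reasoned that the carbon-oxygen bond would break ahead of the carbon-carbon bond forming. It reasoned that C8 would then carry a share of positive character. A group on C8 that feeds electron density into that centre should lower the barrier. The forecaster argued that the ethoxy oxygen would do this directly through its lone pair. It thought that the 2-pyridyl ring would do this more weakly, since its ring nitrogen would make it electron-withdrawing. The forecaster expected the ethoxy member to have the lower barrier and guessed a size for the gap.

Here the level is ωB97M-V/def2-TZVP//B3LYP-D3(BJ)/def2-SVP in the gas phase, energies are told in electronic energy and a barrier is measured from the reactant at its lowest located minimum, save where something else is named. The blind forecast that the ethoxy member would have the lower barrier holds: the barrier in electronic energy above the reactant at its lowest located minimum at ωB97M-V/def2-TZVP//B3LYP-D3(BJ)/def2-SVP in the gas phase for the 2-pyridyl member, 28.1 kcal/mol, is higher than that for the ethoxy member, 23.2 kcal/mol. As for the size of the gap, the blind forecast of 3.0 kcal/mol for the gap by which the ethoxy member would lie below the other, both barriers taken in electronic energy above the reactant at its lowest located minimum at ωB97M-V/def2-TZVP//B3LYP-D3(BJ)/def2-SVP in the gas phase, came out 1.9 kcal/mol too small, which counts as a hit. Between the two members, the barrier in electronic energy above the reactant at its lowest located minimum at ωB97M-V/def2-TZVP//B3LYP-D3(BJ)/def2-SVP in the gas phase of the ethoxy member lies 4.9 kcal/mol below that of the 2-pyridyl member.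

I look inside each transition state now. The charges are IAO charges and the bond orders are of Wiberg's kind, in the IAO basis, at B3LYP-D3(BJ)/def2-SVP. The group stands on C8. The next bond to ask about is O6-C8. The share of its change in bond order that O6-C8 has made at the transition state of the ethoxy member, 58%, is larger than that at the transition state of the 2-pyridyl member, 49%. I check each member on its own. O6-C8 is further along than C9-C1 at the transition state of the ethoxy member. At the transition state of the 2-pyridyl member, O6-C8 is further along than C9-C1.

Now the forming bond, C9-C1. The two members are about the same in the share of its change in bond order that C9-C1 has made and the charge on C1, all at the transition state. Where on the path do they stand? The transition state is early in both members.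

Each path ends at its product, `CCO/C=C\CCC(=O)OC` for the ethoxy member and `COC(=O)CC/C=C\c1ccccn1` for the 2-pyridyl member. Next comes the energy of the whole step: the reaction energy in electronic energy between the reactant and the product, each at its lowest located minimum at ωB97M-V/def2-TZVP//B3LYP-D3(BJ)/def2-SVP in the gas phase for the ethoxy member, -34.1 kcal/mol, is higher than that for the 2-pyridyl member, -36.5 kcal/mol.

Charges come now, atom by atom. I begin with C8, the atom that holds the group. The charge on C8 at the transition state of the ethoxy member, 0.22 e, is more positive than that at the transition state of the 2-pyridyl member, 0.02 e. I go on to C9, the methylene end. The charge on C9 at the transition state of the 2-pyridyl member, -0.37 e, is more positive than that at the transition state of the ethoxy member, -0.41 e. That leaves O6. The charge on O6 at the transition state of the ethoxy member, -0.50 e, is more negative than that at the transition state of the 2-pyridyl member, -0.45 e.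

Does the charge on O6 go with the barrier here?

In this pair the lower barrier in electronic energy above the reactant at its lowest located minimum at ωB97M-V/def2-TZVP//B3LYP-D3(BJ)/def2-SVP in the gas phase goes with the more negative charge on O6 at the transition state.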